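`[CH:3]#[N+:7][O-:9].COC(=O)[C:4]1=[CH:1]CCC1=O`

Notes on this series, for later. Start with the ring partner. All four members carry a ketone in a five-membered ring, and the ring double bond runs from C4, right next to the ketone carbon, to C1, which bears one hydrogen and is joined to a ring methylene. The group that varies sits on C4 itself, directly on a reacting atom. The other partner stays the same in every member: `[CH:3]#[N+:7][O-:9]`, with C3 at the carbon end, N7 in the middle and O9 at the oxygen end.

The reaction in full, with the methoxycarbonyl member as the example: `[CH:3]#[N+:7][O-:9].COC(=O)[C:4]1=[CH:1]CCC1=O>>COC(=O)[C@@:4]12C(=O)CC[C@@H:1]1[O:9][N:7]=[CH:3]2`. Two bonds form, C3-C4 and O9-C1. C4-C1 drops to a single bond, and C3-N7 drops from a triple to a double bond. The reacting atoms C3, N7, O9, C1 and C4 make a ring of five atoms at the transition state. In every product C4 carries the varied group, the ketone carbon, C1 and C3.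

What differs is the atom that ties the group to C4. In the methoxycarbonyl and methyl members it is carbon: an ester carbonyl carbon in one, a plain methyl carbon in the other. In the bromo member it is bromine, and in the methoxy member it is an oxygen that carries a methyl in turn.

What would one expect from the structures alone? The forecaster reasoned that the enone would be the electron-poor partner and that the filled orbital of the dipole would push into its empty orbital. The forecaster reasoned that anything lowering that empty orbital at C1 would speed the reaction. The forecaster expected that the ester group would pull the orbital further down and that this member would sit lowest. The forecaster reasoned that bromine would withdraw inductively and keep the alkene reactive, and that the bromo member should come second. The forecaster judged that methyl would be a weak donor and that the methyl member should be a little slower than the bromo member. The forecaster expected that the lone pair of the methoxy group would donate strongly into the double bond, and it reasoned that this would raise the empty orbital and give the highest barrier of the four.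

Time for the calculation. What follows is electronic energy at ωB97M-V/def2-TZVP on geometries from B3LYP-D3(BJ)/def2-SVP in the gas phase wherever nothing else is named, with each barrier counted from the separated molecules. The barriers: the blind forecast that the barriers would rise in the order the methoxycarbonyl member, the bromo member, the methyl member and the methoxy member holds as far as the calculation tells them apart: in rising order of the barrier in electronic energy above the separated molecules at ωB97M-V/def2-TZVP//B3LYP-D3(BJ)/def2-SVP in the gas phase: the methoxycarbonyl member, 11.3 kcal/mol; the bromo member, 14.2 kcal/mol, and the methyl member, 14.7 kcal/mol, about the same; the methoxy member, 18.4 kcal/mol. Across the series the calculation gives a range of 7.1 kcal/mol between the lowest and the highest value of the barrier in electronic energy above the separated molecules at ωB97M-V/def2-TZVP//B3LYP-D3(BJ)/def2-SVP in the gas phase in the series. Beside that stands a range of 5.6 kcal/mol between the lowest and the highest value of the barrier in electronic energy above the separated molecules at B3LYP-D3(BJ)/def2-SVP in the gas phase in the series.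

Reaction energy comes next. In the calculation, in rising order of the reaction energy in electronic energy between the separate, relaxed molecules of the two sides at ωB97M-V/def2-TZVP//B3LYP-D3(BJ)/def2-SVP in the gas phase: the methoxycarbonyl member, -46.0 kcal/mol; the bromo member, -44.0 kcal/mol, and the methyl member, -43.8 kcal/mol, about the same; the methoxy member, -39.6 kcal/mol. Does the reaction energy go along with the barrier here?

Among the four members, in every pair that differs in both, the lower barrier in electronic energy above the separated molecules at ωB97M-V/def2-TZVP//B3LYP-D3(BJ)/def2-SVP in the gas phase goes with the lower reaction energy between the separate, relaxed molecules of the two sides.

Now the transition states. Charges need a convention here: by bond order is meant the Wiberg bond order in the IAO basis, by charge the IAO charge, at B3LYP-D3(BJ)/def2-SVP. The transition state is early in all four members. In the optimised structures, in rising order of the length of C3-C4 at the transition state: the bromo member, 2.17 Å, and the methyl member, 2.18 Å, and the methoxycarbonyl member, 2.20 Å, about the same; the methoxy member, 2.24 Å. For the oxygen end, the saddle points have O9-C1 at 2.20 Å at the transition state of the methoxycarbonyl member and O9-C1 at 2.28 Å at the transition state of the methyl member. The remaining two have O9-C1 at 2.23 Å at the transition state of the bromo member and O9-C1 at 2.17 Å at the transition state of the methoxy member. O9-C1 and C3-C4 are about equally far along at the transition state of the methoxycarbonyl member, and C3-C4 and O9-C1 are about equally far along at the transition state of the bromo member. At the transition state of the methoxy member, O9-C1 and C3-C4 are about equally far along. And the O9-C1 distance at the transition state, does it go along with the barrier?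

Among the four members, in two of the three pairs that differ in both, the lower barrier in electronic energy above the separated molecules at ωB97M-V/def2-TZVP//B3LYP-D3(BJ)/def2-SVP in the gas phase goes with the longer O9-C1 distance at the transition state, in the other one with the shorter: the two do not go one way together; in two further pairs the barrier differs though that distance does not.

On to the charges at the two carbons. The saddle points give this for the dipole carbon: in rising order of the charge on C3 at the transition state: the methoxy member, -0.16 e; the methyl member, -0.12 e, and the bromo member, -0.11 e, and the methoxycarbonyl member, -0.10 e, about the same. The carbon bearing the varied group is next, and there in rising order of the charge on C4 at the transition state: the bromo member, -0.15 e, and the methoxycarbonyl member, -0.14 e, about the same; the methyl member, -0.06 e; the methoxy member, 0.13 e. Does the charge on C4 at the transition state go along with the barrier?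

Among the four members, in every pair that differs in both, the lower barrier in electronic energy above the separated molecules at ωB97M-V/def2-TZVP//B3LYP-D3(BJ)/def2-SVP in the gas phase goes with the more negative charge on C4 at the transition state; in one further pair the barrier differs though that charge does not.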